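`COCC1(C)CC[C:3](=[O+:8][O-:4])CC1`

What has to happen at C3-O4 and C3-O8 in the step `COCC1(C)CC[C:3](=[O+:8][O-:4])CC1>>COCC1(C)CC[C:3]2(CC1)[O:8][O:4]2`, and what stands on each side of it?

The step drawn here, read from left to right, is a closure of a carbonyl oxide to a dioxirane.

C3-O4 forms, and it is the one new bond of the product side. C3-O8 drops to a single bond. The drawing has no bond that breaks: the double bond between C3 and O8 gives up one of its two bonds, and O4 takes up that valence at C3.

The reactant is a carbonyl oxide built on a six-membered carbocycle. C3 is a ring carbon that bears no hydrogen, and a chain of two oxygens leaves the ring at C3, with O8 in the middle and O4 at its end. O8 carries a formal positive charge and O4 a formal negative charge, and the molecule as a whole is neutral. The ring carbon across from C3 bears a methyl group and a methoxymethyl group.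

The product is an isomer of the reactant, a spiro compound that carries no formal charges. Its three-membered ring consists of one carbon and two oxygens, and that carbon is also a member of the six-membered carbocycle. C3 is this shared spiro carbon, with four single bonds, two of them to oxygen.

Energies, geometries and harmonic frequencies alike come from B3LYP-D3(BJ)/def2-SVP, gas phase; the two reaction energies told here are taken between the reactant and the product, each at its lowest located minimum, as the product side's energy less the reactant side's; the class is one in which one molecule becomes another; ideal gases, 1 atm for each species, 298.15 K: so the free energies are defined; the entropy term is the step's change of entropy times minus the temperature, and entropy that is lost gives that term a plus sign.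

For this step the calculation gives a reaction energy of -20.2 kcal/mol in electronic energy and of -19.0 kcal/mol in free energy: its correction is +1.2 kcal/mol.

The entropy term, taken alone, is +0.7 kcal/mol: the number of molecules does not change, so translation stays and most of rotation too; the remaining +0.5 kcal/mol of the correction comes from zero-point energy and thermal enthalpy.

Over all 17,607 computed steps in which one molecule becomes another, whatever their class, none larger than 26 non-hydrogen atoms, the corrections have +0.1 kcal/mol as their median, and four in five of them lie from -1.6 kcal/mol to +3.1 kcal/mol; for any such step of a class not counted here the rule by the count of molecules lets the electronic reaction energy stand as the estimate; margin 3.0 kcal/mol.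

Counting this class alone, 32 steps give a median correction of +1.1 kcal/mol, four in five between +0.3 kcal/mol and +1.6 kcal/mol; this step's own correction lies inside that range.

The reaction energy in free energy of a further step of this class is estimated as its electronic reaction energy plus 1.1 kcal/mol, the margin being 0.8 kcal/mol, which is that range's greatest distance from the median and holds at least four in five of the counted corrections; both margins are on the correction between the two kinds of energy, neither on the level's own error; a class whose margin is over half of its median (0.8 kcal/mol on 1.1 kcal/mol) settles the correction's sign in four cases of five and leaves its size between +0.3 kcal/mol and +1.6 kcal/mol: the sign carries over, the amount does not.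

Here the rule by the count of molecules leaves -20.2 kcal/mol as it stands, and the calculation gives -19.0 kcal/mol: a gap of 1.2 kcal/mol, inside that rule's margin of 3.0 kcal/mol.

By the class's median, -20.2 kcal/mol plus 1.1 kcal/mol, the estimate for this step is -19.1 kcal/mol: a gap of 0.1 kcal/mol to the computed -19.0 kcal/mol, inside the class's margin of 0.8 kcal/mol; the nearer estimate is the class's.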